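`CC(=O)O[C@:3]1(C)[CH2:9][CH:8]=[N:1]1>>CC(=O)O/[C:3](C)=[N:1]/[CH:8]=[CH2:9]`

`C[C@:3]1(c2cc(F)cc(F)c2)[CH2:9][CH:8]=[N:1]1>>C/[C:3](c1cc(F)cc(F)c1)=[N:1]\[CH:8]=[CH2:9]`

The two reactions shown share their class: either one, taken from left to right as drawn, is a four-electron ring opening of a 1-azetine.

The two reactions have in common a four-membered ring of N1, C3, C9 and C8 on the left-hand side, a methyl group on C3, and one set of bond changes. In the acetoxy member and in the 3,5-difluorophenyl member alike, the left-hand side is this ring, with a double bond between C8 and N1 and a methylene carbon at C9, and the right-hand side is an open chain with the atom sequence C3, N1, C8, C9. C9-C3 breaks, which opens the ring. N1-C3 rises to a double bond, C9-C8 rises to a double bond, and C8-N1 drops to a single bond. The one group that is changed is the second substituent on C3: an acetoxy group, bonded through its ester oxygen, in the acetoxy member, and a 3,5-difluorophenyl group, bonded through a ring carbon, in the 3,5-difluorophenyl member. On the left-hand side this group sits on C3, the ring atom at which C9-C3 breaks; on the right-hand side it sits on C3 again, the carbon of the double bond to N1.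

Both reaction energies are defined alike: the difference between the reactant and the product, each at its lowest located minimum, with the left-hand side subtracted; which member has the lower, that is the more negative, reaction energy is said only for differences above 1.0 kcal/mol; in the solvent model no structure is relaxed again: reactants and products stand as optimised in the gas phase; the level B3LYP-D3(BJ)/def2-SVP and electronic energy are common to the four reaction energies. In the gas phase, -10.4 kcal/mol is computed as the reaction energy of the acetoxy member, -12.0 kcal/mol as that of the 3,5-difluorophenyl member, so that the 3,5-difluorophenyl member lies 1.6 kcal/mol lower. The acetoxy member's reaction energy in a conductor-like polarizable continuum model of toluene amounts to -10.2 kcal/mol, the 3,5-difluorophenyl member's to -11.8 kcal/mol: the 3,5-difluorophenyl member is lower in reaction energy by 1.6 kcal/mol. Run the 3,5-difluorophenyl member's reaction forwards and the acetoxy member's backwards, on paper: the energy of that exchange is the 3,5-difluorophenyl member's reaction energy less the acetoxy member's. Putting the conductor-like model of toluene in place of the gas phase shifts the acetoxy member's reaction energy by +0.2 kcal/mol and the 3,5-difluorophenyl member's by +0.2 kcal/mol: the difference stays at -1.6 kcal/mol, the same to the tenth. The count for this class covers 313 pairs built from 264 reactions: a pair's difference changes by a median of 0.2 kcal/mol, against 0.5 kcal/mol for a reaction energy alone, both as sizes; in eight pairs out of ten the change is 0.5 kcal/mol or less; ranking is possible in the gas phase for 232 pairs: in the conductor-like model of toluene the ranking comes out the same in 225, opposite in none, too close to call in 7; that count includes this pair. If a further pair from the class is to be judged, no correction is applied: the difference in the gas phase is taken over in the conductor-like model of toluene, and eight times out of ten that misses by 0.5 kcal/mol or less; the lower member stays the lower in 225 of 232 pairs that can be ranked; single reaction energies are shifted at least twice as much, 0.5 kcal/mol against 0.2 kcal/mol in the median; the accuracy of the continuum model is not what these counts test. In this pair the difference is the same to the tenth at both settings, within the rule's 0.5 kcal/mol; in the gas phase as in the conductor-like model of toluene, the lower reaction energy belongs to the 3,5-difluorophenyl member.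

How often such an estimate holds was counted on some computed cases of the class; for further cases it may hold less often.

B3LYP-D3(BJ)/def2-SVP puts the gas-phase reaction energies too low: on the same geometries ωB97M-V/def2-TZVP gives -4.7 kcal/mol for the acetoxy member and -4.9 kcal/mol for the 3,5-difluorophenyl member. By those values the two reaction energies are too close to rank. In toluene, by the same solvent shifts as above, they become -4.5 kcal/mol for the acetoxy member and -4.7 kcal/mol for the 3,5-difluorophenyl member, so there the two reaction energies are too close to rank.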